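The forecaster in this case could see the structures on both sides of the step, the bonds that change, the level and the medium; it could see no number of the calculation. The step as drawn is `c1cc(cc(-c2n(-[c:5]3c[c:10](Cl)[cH:1][cH:9][c:12]3[O:3][CH2:8][CH:6]=[CH2:2])c(nn2)O)c1)C(F)(F)F>>C1[C:10](=[CH:1][C@H:9]([CH2:2][CH:6]=[CH2:8])[C:12](=[O:3])[C:5]=1n1c(nnc1O)-c1cc(ccc1)C(F)(F)F)Cl`. In kind, the step is the Claisen rearrangement of an allyl aryl ether.

In the reactant, O3 stands on the ring carbon C12 and carries the allyl chain of C8, C6 and C2. C12 has the ring neighbours C5 and C9. C5 bears the triazole ring, C10 bears the chlorine, and C9 bears a hydrogen. In the product, C2 is bonded to C9, C8 and O3 are no longer bonded, C12 is a carbonyl carbon, and C6-C8 is the double bond of the allyl chain.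

The forecaster reasoned that the main cost would be the surrender of the benzene ring. It expected the product to lie above the ether. It also expected a transition state late enough to carry much of that penalty. The forecaster judged that the chlorine on C10 would have only a small inductive effect. The triazole ring on C5 was thought to be mildly electron-withdrawing. The forecaster reasoned that this ring should slightly help the cleavage of the carbon-oxygen bond by stabilising the developing dienone. It also reasoned that contact between the allyl group and that ring might stabilise the reactant, and that this contact would be partly lost at the saddle point. The forecaster concluded that these effects would roughly cancel. For the geometry, the forecaster pictured a somewhat dissociative transition state with the carbon-oxygen bond strongly stretched. It expected C2-C9 to be long there, because bonding to an aromatic carbon should be reluctant and come late. The forecaster concluded that the breaking bond should be slightly shorter than the forming one.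

The calculation comes next. In what follows, gas-phase electronic energy is meant, measured from the minimum at the start of the path. A neural network potential named OrbMol v2 supplied both energies and geometries. The step comes with a 36.1 kcal/mol barrier. The blind guess of 37.0 kcal/mol for the barrier was 0.9 kcal/mol too high. Across the whole step, the computation yields a reaction energy of 8.4 kcal/mol, from start to end of the path. The barrier comes from a single starting conformer.

Now the bonds at the transition state. Wiberg bond orders were taken from GFN2-xTB. The two drawn bonds show a C2-C9 bond order of 0.34 in the transition state and a C8-O3 bond order of 0.31. In the allyl chain, the structure has a C6-C8 bond order of 1.48 and a C2-C6 bond order of 1.46. Around C12 stand an O3-C12 bond order of 1.45, a C12-C9 bond order of 1.19 and a C12-C5 bond order of 1.15. Around C1 the ring shows a C9-C1 bond order of 1.27 and a C1-C10 bond order of 1.53.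

The lengths come last. The new bond appears with C2-C9 measuring 1.56 Å at the path's end, and the saddle point has C2-C9 of length 2.17 Å at the transition state. The guess of 2.35 Å for C2-C9 turned out 0.18 Å too long. The bond to oxygen shows C8-O3 at 1.44 Å at the path's reactant end, and the saddle point has C8-O3 measuring 2.09 Å at the saddle. The guess of 2.20 Å for C8-O3 lay 0.11 Å too long. The potential approximates ωB97M-V/def2-TZVPD. The energy of the saddle point was lowered by three tenths of a kcal/mol, to match DFT on steps of this kind.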